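Two bonds have to be made in `CC[N+:1](=[CH2:5])[O-:3].CC[C:2](C)=[CH2:4]>>CC[N:1]1[CH2:5][C@@:2](C)(CC)[CH2:4][O:3]1`: C5-C2 and O3-C4. Nothing is drawn as cut outright, yet two double bonds give way: C5-N1 drops to a single bond, and C2-C4 drops to a single bond. The step drawn here, read from left to right, is a 1,3-dipolar cycloaddition of a nitrone to an alkene. N1 carries the formal positive charge, the ethyl group and O3, which carries the formal negative charge; C5 is the methylene end on N1. In the alkene, C2 bears a methyl and an ethyl group, and C4 is the methylene end. The product ring holds five atoms: N1, C5, C2, C4 and O3. The saddle point between the two sides is exo, and its reacting atoms form a ring of five atoms.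

The saddle point and the minima on both sides were optimised at B3LYP-D3(BJ)/def2-SVP in the gas phase; every other level in this discussion is a single point on those structures. How high does the saddle point stand above the separated molecules, how far does that figure differ from level to level, and what is the energy of the whole step at each level? What follows is electronic energy at B3LYP-D3(BJ)/def2-SVP in the gas phase, with each barrier counted from the separated molecules, wherever nothing else is named.

The shifts come before the barriers themselves, and the dispersion term stands at their head. At B3LYP-D3(BJ)/def2-SVP, in electronic energy, the D3(BJ) dispersion term lowers the barrier, counted from the separated molecules, by 8.2 kcal/mol. Two further levels share one functional and differ in basis set. From B3LYP-D3(BJ)/def2-SVP to M06-2X/6-31G(d)//B3LYP-D3(BJ)/def2-SVP the barrier, counted from the separated molecules, rises by 1.6 kcal/mol; both barriers are in electronic energy in the gas phase. With the second basis set of that pair, from B3LYP-D3(BJ)/def2-SVP to M06-2X/def2-TZVP//B3LYP-D3(BJ)/def2-SVP the barrier, counted from the separated molecules, rises by 6.6 kcal/mol; both barriers are in electronic energy in the gas phase. One further functional remains, with a basis set of its own: from B3LYP-D3(BJ)/def2-SVP to ωB97X-D/6-311+G(d,p)//B3LYP-D3(BJ)/def2-SVP the barrier, counted from the separated molecules, rises by 5.1 kcal/mol; both barriers are in electronic energy in the gas phase.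

Now the barriers, in the same order of levels. The series opens at the level of the geometry, where the calculation has a barrier of 11.5 kcal/mol at B3LYP-D3(BJ)/def2-SVP in the gas phase, in electronic energy, above the separated molecules. The same structures carry a barrier of 19.7 kcal/mol at B3LYP/def2-SVP//B3LYP-D3(BJ)/def2-SVP in the gas phase, in electronic energy, above the separated molecules. The first of the paired levels has a barrier of 13.1 kcal/mol at M06-2X/6-31G(d)//B3LYP-D3(BJ)/def2-SVP in the gas phase, in electronic energy, above the separated molecules. The second of that pair has a barrier of 18.1 kcal/mol at M06-2X/def2-TZVP//B3LYP-D3(BJ)/def2-SVP in the gas phase, in electronic energy, above the separated molecules. The series closes with a barrier of 16.6 kcal/mol at ωB97X-D/6-311+G(d,p)//B3LYP-D3(BJ)/def2-SVP in the gas phase, in electronic energy, above the separated molecules.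

The whole step is a separate question, taken through the levels in the same order. The level of the geometry returns a reaction energy of -26.9 kcal/mol at B3LYP-D3(BJ)/def2-SVP in the gas phase, in electronic energy, between the separate, relaxed molecules of the two sides. Next stands a reaction energy of -19.7 kcal/mol at B3LYP/def2-SVP//B3LYP-D3(BJ)/def2-SVP in the gas phase, in electronic energy, between the separate, relaxed molecules of the two sides. The paired levels have a reaction energy of -37.0 kcal/mol at M06-2X/6-31G(d)//B3LYP-D3(BJ)/def2-SVP in the gas phase, in electronic energy, between the separate, relaxed molecules of the two sides. Its partner has a reaction energy of -29.2 kcal/mol at M06-2X/def2-TZVP//B3LYP-D3(BJ)/def2-SVP in the gas phase, in electronic energy, between the separate, relaxed molecules of the two sides. The series ends with a reaction energy of -29.1 kcal/mol at ωB97X-D/6-311+G(d,p)//B3LYP-D3(BJ)/def2-SVP in the gas phase, in electronic energy, between the separate, relaxed molecules of the two sides.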